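Nothing is taken on trust here, so the drawing comes in full: `Oc1ccc(NC[C@@H](CON=C(C2CC2)C2CC2)[OH:2])cc1.CN(C)c1cc[n+:9]([C:7](C)=O)cc1.C[C:6](=O)[O-:3]>>C[C:7](=O)[O:2][C@@H](CNc1ccc(O)cc1)CON=C(C1CC1)C1CC1.C[C:6](=O)[OH:3].CN(C)c1cc[n:9]cc1`. O2 is the hydroxyl oxygen on a secondary carbon, and H2 is its hydrogen. That carbon carries two methylene arms: one goes to a secondary amine on a para-hydroxyphenyl ring, the other to an oxygen bonded to the nitrogen of a carbon-nitrogen double bond, whose carbon bears two cyclopropyl rings. C7 is the acetyl carbon. It bears a methyl group and a doubly bonded oxygen, and it is joined to N9, the positively charged nitrogen of a pyridinium ring with a dimethylamino group on the ring carbon opposite N9. O3 is the negatively charged oxygen of the acetate, on C6.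

As drawn, the step is an acyl transfer from an acyl pyridinium ion to an alcohol, with a carboxylate taking the proton.

Comparing the two sides of the drawing, O2-C7 forms and H2-O3 forms, while C7-N9 breaks and O2-H2 breaks. The ring hydroxyl group and the secondary amine appear unchanged in the product.

What has to be known? How long are these bonds at the transition state, and how far has each changed there? The optimised structure has 1.91 Å for O2-C7 and 1.17 Å for H2-O3 and 1.53 Å for C7-N9 and 1.24 Å for O2-H2 at the transition state. What are those lengths to be read against? For the bonds that break, the reactant side supplies C7-N9 at 1.45 Å in the path's first minimum and O2-H2 at 1.00 Å in the path's first minimum. For the new bonds, the product side supplies O2-C7 at 1.37 Å at the product end and H2-O3 at 0.98 Å at the path's product end.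

What do lengths leave open? The bond orders. A word on them: the Wiberg bond orders were computed with GFN2-xTB. The new bonds show O2-C7 with a bond order of 0.35 at the saddle point and H2-O3 with a bond order of 0.47. The bonds that break show C7-N9 with a bond order of 0.82 and O2-H2 with a bond order of 0.35. What of C6-O3, the bond beside the new one at O3? The computation finds C6-O3 with a bond order of 1.31.

Only now do energies enter, and their terms come with them: values are gas-phase electronic energy, measured from the path's first minimum; at the start of the path the molecules lie together as one complex. Both energies and geometries are those of a neural network potential, OrbMol v2. The potential was fitted to ωB97M-V/def2-TZVPD. A small network taught on like steps at the potential's target DFT level adjusted the electronic energies and left the geometries unchanged. How high is the barrier? The computation gives a 16.3 kcal/mol barrier. And where does the step finish? For the whole step there is a -12.3 kcal/mol reaction energy, from the first minimum to the last, where the products lie together as one complex. Just one starting conformer and arrangement of the partners was followed. Zero-point energy is missing from the electronic energies, and a hydrogen moves in this step. A hydrogen bond that is not drawn joins a hydrogen on nitrogen that stays on its atom to an oxygen (one bond from C6) at all three points. The path ends with the pyridine off the carbon, and a shallow adduct in between cannot be ruled out at the reference level.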